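The ring of atoms in which the bonds change can be read from the reaction as drawn, `[CH2:3]=[CH:7][CH:1]=[O:2].CCO[CH:9]=[CH2:8]>>CCO[C@H:9]1[CH2:3][CH:7]=[CH:1][O:2][CH2:8]1`. Two molecules stand on the left. In `[CH2:3]=[CH:7][CH:1]=[O:2]`, propenal, four atoms run in a chain: the methylene end C3, then C7, then the carbonyl carbon C1 and its oxygen O2. Double bonds C3-C7 and C1-O2 stand at the two ends of this chain, with the single bond C7-C1 between them. In `[CH2:8]=[CH:9]OCC`, ethyl vinyl ether, two atoms take part: C9, which carries the ethoxy group, and the methylene end C8, joined by a double bond. The ethoxy group itself takes part in no bond change as drawn.

Closing the chain of four onto the pair of two gives a ring of six atoms at the saddle point, running C3, C7, C1, O2, C8, C9 and back to C3. The transition state of the step is exo. Which end goes to which is read from the product. C3 is bonded to C9, and O2 to C8, so C3-C9 forms and O2-C8 forms: two new bonds, one between carbons and one between carbon and oxygen. The ethoxy group therefore stays on the ring carbon C9, and C8 stands between C9 and the ring oxygen O2.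

The other changes run around the ring. C3-C7 drops to a single bond, C7-C1 rises to a double bond, C1-O2 drops to a single bond and C9-C8 drops to a single bond. Three double bonds on the left become one double bond and two new single bonds on the right. The product `CCO[C@H:9]1[CH2:3][CH:7]=[CH:1][O:2][CH2:8]1` has a ring of six atoms, five carbons and one oxygen, and C9 is its one stereocentre as drawn. It is again an enol ether, now with O2 on the double bond. What the drawing leaves open is the height of the barrier to this step.

No structure was relaxed in a solvent: each number there rests on single points at the gas-phase geometries and is set against the gas phase; energies are electronic, at B3LYP-D3(BJ)/def2-SVP, the barrier counted from the complex of the two partners; 0.5 kcal/mol or less counts as about the same. The calculation gives the step a barrier of 28.9 kcal/mol in the gas phase. In kcal/mol, acetonitrile moves the barrier up 0.2 in the conductor-like model and down 0.3 in SMD, toluene up 0.1 and down 0.4: none by more than 0.5, so all four count as about the same as in the gas phase. The charges are IAO charges. The labelled atoms are, as drawn, C3, C7, C1 and O2 of the chain and C9 and C8 of the pair, and at them C3-C9 and O2-C8 form and C3-C7, C7-C1, C1-O2 and C9-C8 change their bond order. Signs aside, the labelled atoms bear 0.26 e less charge at the transition state than at the reactant end of the path. Take the 7,221 steps computed alike whose labelled atoms bear over 0.10 e less charge, signs aside, at the transition state: in every 100 of them acetonitrile in the conductor-like model lowers the barrier in 31, leaves it about the same in 37 and raises it in 32; this step is among the 37 with about the same barrier; in SMD acetonitrile leaves this step's barrier about the same.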